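The forecaster thought first of a plain methyl group being asked to add across an aldehyde. As drawn, the open chain `O[C@@H](CC[CH:8]=[O:5])[CH3:2]` carries a methyl carbon, C2, next to the carbon that bears the hydroxyl group, and an aldehyde, C8 and O5, at the other end. In the product `O[C@H]1CC[C@H:8]([OH:5])[CH2:2]1` a five-membered carbon ring has closed. Three bonds are made or lost in this step: C2-C8 forms, O5-H2 forms, C2-H2 breaks.

The forecaster reasoned that no base, acid or alkene was at hand to make the methyl hydrogen acidic or the methyl carbon nucleophilic. It reasoned that a strong bond from carbon to hydrogen and the carbonyl pi bond would both have to be given up before the new bonds could pay anything back. The migrating hydrogen was expected to bridge two centres that a flexible chain would align poorly. From this the forecaster concluded that the barrier should be very high. The hydroxyl group already present was thought to be a spectator. The forecaster judged that the driving force should be close to neutral, and it inferred that such a balance would give a central transition state. H2 was expected to lie roughly midway between C2 and O5, with both of its bonds stretched.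

The geometry comes before any energy. At the saddle point the reacting atoms C2, H2, O5 and C8 form a ring of four atoms. The bond that is being given up starts with C2-H2 at 1.10 Å at the reactant end of the path, and the optimised saddle point has C2-H2 at 1.43 Å at the transition state. On this stretch, the forecast of 1.40 Å for C2-H2 came out 0.03 Å too short, which counts as a hit. The hydrogen's new partner is O5, and the same structure shows O5-H2 at 1.34 Å. The forecast of 1.25 Å for O5-H2 came out 0.09 Å too short, which counts as a hit. The ring-closing contact is found with C2-C8 at 1.97 Å, against C2-C8 at 1.53 Å at the product end of the path.

How far each bond has come is a question of bond orders, and here the charges are IAO charges and the bond orders are of Wiberg's kind, in the IAO basis, at B3LYP-D3(BJ)/def2-SVP. By this count, C2-H2 has covered 74% of the way to its product bond order at the transition state, while O5-H2 has covered 27% of the way to its product bond order. For the carbon-carbon bond, C2-C8 has covered 46% of the way to its product bond order. In the calculation, on average the three forming and breaking bonds stand at 49% of their change in bond order. As to where the saddle point lies along the path, the blind forecast that the transition state would be central holds: this is a central transition state.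

There remains the height of the climb. For the energies, the level is ωB97M-V/def2-TZVP//B3LYP-D3(BJ)/def2-SVP in the gas phase and the energies are given in electronic energy, unless something else is named; a barrier is counted from the minimum at the reactant end of the path. The two ends of the path are separated by a -2.6 kcal/mol reaction energy in electronic energy between the minima at the two ends of the path at ωB97M-V/def2-TZVP//B3LYP-D3(BJ)/def2-SVP in the gas phase. Between them the calculation places a barrier of 83.8 kcal/mol in electronic energy above the minimum at the reactant end of the path at ωB97M-V/def2-TZVP//B3LYP-D3(BJ)/def2-SVP in the gas phase. Regarding that height, the blind forecast of 68.0 kcal/mol for the barrier in electronic energy above the minimum at the reactant end of the path at ωB97M-V/def2-TZVP//B3LYP-D3(BJ)/def2-SVP in the gas phase came out 15.8 kcal/mol too low.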